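The bonds that have to be made and broken are read off the labelled reaction `C[C@H:1]1[CH:2]=[C:8](c2ccccc2F)[CH2:3][C:5](=O)[O:7]1>>C/[CH:1]=[CH:2]\[C:8](c1ccccc1F)=[CH2:3].O=[C:5]=[O:7]`. The step drawn here, read from left to right, is a retro-hetero-Diels-Alder loss of carbon dioxide from a 3,6-dihydro-2-pyranone to a diene. The reactant holds a six-membered ring of five carbon atoms and one oxygen atom: C1, C2, C8, C3, C5 and O7, in that order around the ring. O7 is the ring oxygen, bonded to C1 and to C5. C5 also carries a carbonyl oxygen, and C5 and O7 belong to a cyclic ester group. C1 is a stereocentre bearing a methyl group and one hydrogen. C2 bears one hydrogen and is joined to C8 by the one carbon-carbon double bond of the six-membered ring. C8 carries an ortho-fluorophenyl group, with the fluorine on the aryl carbon next to the point of attachment. C3 is a methylene group between C8 and the carbonyl carbon C5. Two single bonds of the ring have to go. C3-C5 breaks. C1-O7 breaks. No pair of atoms that stands apart in the reactant gets a new bond, and every hydrogen stays on its carbon. The remaining changes lie in the bond orders of the drawn structures. C3-C8 rises to a double bond. C2-C1 rises to a double bond. O7-C5 rises to a double bond. C8-C2 drops to a single bond. The six-membered ring is gone, and C5 leaves with both of its oxygens as carbon dioxide. What remains is the open-chain conjugated diene `[CH2:3]=[C:8](/[CH:2]=[CH:1]\C)c1ccccc1F`. In it, C1 bears its methyl group on a double bond, cis to C8 across C2-C1. C3 is now a methylene end of the diene, and C8 holds the ortho-fluorophenyl group at an inner position. Both barriers count from the reactant at its lowest located minimum, at B3LYP-D3(BJ)/def2-SVP, with geometries and harmonic frequencies of that level, as an ideal gas at 298.15 K and 1 atm; in this class one molecule passes through the saddle point. The Gibbs free energy of activation is the electronic barrier plus the changes in zero-point energy and thermal enthalpy, plus the entropy term, which is minus the temperature times the change in entropy. The barrier goes from 40.4 kcal/mol in electronic energy to 38.3 kcal/mol in free energy: by -2.1 kcal/mol. 491 reactions of the class are counted: their median correction is -2.2 kcal/mol, and four of five run from -2.9 kcal/mol to -1.4 kcal/mol; here it lies inside that range. What to try on a further reaction of the class: take off 2.2 kcal/mol, allow a margin of 0.8 kcal/mol; at least four cases in five stayed inside that. Here: 38.2 kcal/mol with the median correction, 38.3 kcal/mol by the calculation: 0.1 kcal/mol apart, inside the margin.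

How often such an estimate holds was counted on some computed cases of the class; for further cases it may hold less often.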